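Look at what sits on the reacting atoms in `CC(=O)/[CH:9]=[CH:8]/[CH:3]=[CH2:4].COC(=O)OC[CH:5]=[O:7]>>COC(=O)OC[C@@H:5]1[C@H:9](C(C)=O)[CH:8]=[CH:3][CH2:4][O:7]1`. C9 carries the acetyl group and is double-bonded to C8, while C4 is the methylene end of the same chain, double-bonded to C3. In the other molecule, C5 is the aldehyde carbon, double-bonded to O7, and its neighbour is a methylene carbon bearing the methyl carbonate.

The step drawn here, read from left to right, is a hetero-Diels-Alder reaction of a diene with a heterodienophile.

Which bonds must change? C9-C5 and C4-O7 form, and the ring that closes holds six atoms. C8-C3 rises to a double bond, while C9-C8, C3-C4 and C5-O7 each drop to a single bond.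

What would you guess from the structures alone? The forecaster reasoned that the acetyl group on C9 would withdraw density from the diene. It reasoned that the diene would then be a poor nucleophile toward C5. It thought that O7 would be a weak nucleophile toward C4. The forecaster reasoned that an aldehyde with no Lewis acid to activate it would be hard to add to. It expected this diene to push the barrier above the value for a plain diene with a plain aldehyde. For the energy of the whole step, the forecaster reasoned that exchanging two pi bonds for two sigma bonds would be favourable. It argued that saturating C9 would cost the acetyl group its conjugation with the diene. It thought that giving up the C5-O7 double bond would count against the step as well. It expected a downhill step less exothermic than an all-carbon cycloaddition.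

So how high is the saddle point? Unless the sentence names something else, read every energy as electronic energy at ωB97M-V/def2-TZVP on geometries from B3LYP-D3(BJ)/def2-SVP in the gas phase and every barrier as measured from the separated molecules. The calculation places it at a 21.2 kcal/mol barrier at ωB97M-V/def2-TZVP//B3LYP-D3(BJ)/def2-SVP in the gas phase, in electronic energy, above the separated molecules. The blind forecast of 32.0 kcal/mol for the barrier in electronic energy above the separated molecules at ωB97M-V/def2-TZVP//B3LYP-D3(BJ)/def2-SVP in the gas phase turned out 10.8 kcal/mol too high.

Now change the kind of energy and keep the saddle point. Zero-point energy brings a 23.7 kcal/mol barrier at ωB97M-V/def2-TZVP//B3LYP-D3(BJ)/def2-SVP in the gas phase, in electronic energy with zero-point energy, above the separated molecules. The enthalpy of activation is the difference in enthalpy between the saddle point and the separated molecules, with zero-point and thermal terms added to the electronic energy. Enthalpy comes in with a 22.6 kcal/mol barrier at ωB97M-V/def2-TZVP//B3LYP-D3(BJ)/def2-SVP in the gas phase, in enthalpy, above the separated molecules. And free energy? The harmonic treatment yields a 38.5 kcal/mol barrier at ωB97M-V/def2-TZVP//B3LYP-D3(BJ)/def2-SVP in the gas phase, in free energy (harmonic, 1 atm), above the separated molecules. Grimme's treatment of the low modes yields a 38.9 kcal/mol barrier at ωB97M-V/def2-TZVP//B3LYP-D3(BJ)/def2-SVP in the gas phase, in free energy (low modes after Grimme, 1 atm), above the separated molecules. Now move the standard state. The harmonic treatment then comes to a 36.6 kcal/mol barrier at ωB97M-V/def2-TZVP//B3LYP-D3(BJ)/def2-SVP in the gas phase, in free energy (harmonic, 1 M), above the separated molecules. Grimme's treatment comes to a 37.0 kcal/mol barrier at ωB97M-V/def2-TZVP//B3LYP-D3(BJ)/def2-SVP in the gas phase, in free energy (low modes after Grimme, 1 M), above the separated molecules.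

Next, hold the structures and change the method. One set of structures, the saddle point and the minima on both sides as optimised at B3LYP-D3(BJ)/def2-SVP, gives a barrier in electronic energy above the separated molecules in the gas phase of 15.2 kcal/mol at B3LYP-D3(BJ)/def2-SVP, 15.9 kcal/mol at M06-2X/6-31G(d), 20.3 kcal/mol at M06-2X/def2-TZVP, 21.8 kcal/mol at ωB97X-D/6-311+G(d,p) and 21.2 kcal/mol at ωB97M-V/def2-TZVP. How far does each method stand from the one that made the geometries? With B3LYP-D3(BJ)/def2-SVP as the reference, M06-2X/6-31G(d)//B3LYP-D3(BJ)/def2-SVP moves the barrier, counted from the separated molecules, by no more than 0.7 kcal/mol, in electronic energy in the gas phase: the two values count as about the same. With B3LYP-D3(BJ)/def2-SVP as the reference, M06-2X/def2-TZVP//B3LYP-D3(BJ)/def2-SVP gives a barrier, counted from the separated molecules, that is 5.1 kcal/mol higher, in electronic energy in the gas phase. With B3LYP-D3(BJ)/def2-SVP as the reference, ωB97X-D/6-311+G(d,p)//B3LYP-D3(BJ)/def2-SVP gives a barrier, counted from the separated molecules, that is 6.6 kcal/mol higher, in electronic energy in the gas phase.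

Where does the step lead? The path ends with a reaction energy of -18.7 kcal/mol at ωB97M-V/def2-TZVP//B3LYP-D3(BJ)/def2-SVP in the gas phase, in electronic energy, between the minima at the two ends of the path. The geometry's own method gives a reaction energy of -15.3 kcal/mol at B3LYP-D3(BJ)/def2-SVP in the gas phase, in electronic energy, between the minima at the two ends of the path. The free molecules give a reaction energy of -25.8 kcal/mol at ωB97M-V/def2-TZVP//B3LYP-D3(BJ)/def2-SVP in the gas phase, in electronic energy, between the separate, relaxed molecules of the two sides. The blind forecast of -15.0 kcal/mol for the reaction energy in electronic energy between the separate, relaxed molecules of the two sides at ωB97M-V/def2-TZVP//B3LYP-D3(BJ)/def2-SVP in the gas phase turned out 10.8 kcal/mol too high.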